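The bonds to make and break, named by their atom labels, come straight from this drawing: `c1ccc([N+:8](=[CH2:5])[O-:6])cc1.CC/[CH:9]=[CH:3]/C=O>>CC[C@@H:9]1[CH2:5][N:8](c2ccccc2)[O:6][C@H:3]1C=O`. The step drawn here, read from left to right, is a 1,3-dipolar cycloaddition of a nitrone to an alkene. Two bonds form: C5-C9 joins the methylene end of the nitrone to the alkene carbon bearing the ethyl group, and O6-C3 joins the nitrone oxygen to the alkene carbon bearing the formyl group. No bond breaks outright, and no atom leaves either molecule. C5-N8 drops to a single bond, and C9-C3 drops to a single bond. On the left stand two separate molecules. The nitrone has a phenyl group on N8, a formal plus charge on N8 and a formal minus charge on O6, with C5 as a methylene end doubly bonded to N8. Its partner is a five-carbon chain with a trans double bond between C9 and C3, and with the formyl group at the end of the chain. On the right stands one molecule, a saturated five-membered ring made of C5, N8, O6, C3 and C9, with the nitrogen and oxygen as neighbours. N8 and O6 carry no formal charge in the product. C9 and C3 are both stereocentres in the product, each drawn with a defined configuration, and the ethyl and formyl groups hang from the ring at these two carbons. In this class two molecules become one; geometries, harmonic frequencies and energies are all computed at B3LYP-D3(BJ)/def2-SVP in the gas phase; the two reaction energies told here are taken between the separate, relaxed molecules of the two sides, as the product side's energy less the reactant side's; free energies are for ideal gases at 298.15 K, each species at 1 atm. This step has an electronic reaction energy of -31.3 kcal/mol; in free energy it stands at -14.4 kcal/mol: a correction of +16.9 kcal/mol. Two molecules end as one, so free motion has turned into vibration: the entropy term alone comes to +13.8 kcal/mol; beside the entropy term stands +3.1 kcal/mol of zero-point energy and thermal enthalpy. Taking every class together, over 22,021 computed steps in which two molecules become one, none larger than 28 non-hydrogen atoms, the corrections have their median at +18.1 kcal/mol; +16.1 kcal/mol to +19.7 kcal/mol holds four in five; without a class to go by, the estimate is the electronic reaction energy plus 18.1 kcal/mol, give or take 2.0 kcal/mol. That margin comes from the classes counted, most of them cycloadditions, and does not hold for every class: many steps that join two molecules add only about 15 kcal/mol. The 493 steps counted for this class have their median correction at +17.5 kcal/mol, and four in five of the corrections lie between +16.6 kcal/mol and +18.5 kcal/mol; this step lies inside that range. With the class known, add 17.5 kcal/mol to a further step's electronic reaction energy to get the one in free energy, with a margin of 1.0 kcal/mol (how far that range reaches from its median); the margins told here describe the correction's spread, not the reaction energy's accuracy. This step by the coarser rule: -13.2 kcal/mol, against -14.4 kcal/mol from the calculation, a gap of 1.2 kcal/mol, inside that rule's margin of 2.0 kcal/mol. With the class's median instead, -31.3 kcal/mol plus 17.5 kcal/mol makes -13.8 kcal/mol, 0.6 kcal/mol away from the computed -14.4 kcal/mol, inside the class's margin of 1.0 kcal/mol; here the class's rule comes nearer.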